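The cyclobutyl member: `C1CC([CH2:6]/[CH:7]=[CH:3]\[CH:11]=[CH:9]/[CH:8]=[CH2:4])C1>>C1CC(/[CH:6]=[CH:7]/[CH:3]=[CH:11]\[CH:9]=[CH:8]/[CH3:4])C1`

The 4-nitrophenyl member: `O=[N+]([O-])c1ccc([CH2:6]/[CH:7]=[CH:3]\[CH:11]=[CH:9]/[CH:8]=[CH2:4])cc1>>O=[N+]([O-])c1ccc(/[CH:6]=[CH:7]/[CH:3]=[CH:11]\[CH:9]=[CH:8]/[CH3:4])cc1`

Taken from left to right as drawn, the one reaction is a [1,7]-sigmatropic hydrogen shift and so is the other.

Both reactions share one open chain of seven carbons, running from C6 through C7, C3, C11, C9 and C8 to C4, and in each the same hydrogen, H6, changes its partner. On the left-hand side, in the cyclobutyl member and the 4-nitrophenyl member alike, C6 is a saturated carbon bearing H6, and C4 is a methylene end. On the right-hand side, C4 is a methyl end bearing the former H6, and C6 is a carbon of a double bond. The right-hand side has the H6-C4 bond, which the left-hand side lacks, and the H6-C6 bond is gone. C6-C7, C3-C11 and C9-C8 each rise to a double bond, while C7-C3, C11-C9 and C8-C4 each drop to a single bond. The one group that is changed stands on C6. In the cyclobutyl member it is a four-membered carbon ring, joined to C6 through one ring carbon. In the 4-nitrophenyl member it is a benzene ring, joined to C6 through one ring carbon and bearing the nitro group on the ring carbon opposite. On both sides of each reaction the group sits directly on C6, an atom whose bonds change. The nitro group sits further off, across the ring from C6.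

The reaction energies compared come from the single level B3LYP-D3(BJ)/def2-SVP, for the gas phase; reaction energies are ranked with their signs, the more negative being the lower, and not ranked at 1.0 kcal/mol or less apart; right-hand side less left-hand side, taken between the reactant and the product, each at its lowest located minimum: that is either member's reaction energy; structures are not part of the comparison: reactants and products are those of B3LYP-D3(BJ)/def2-SVP, and so are the harmonic frequencies; the conditions behind a free energy are an ideal gas at 1 atm for each molecule, and 298.15 K.

The cyclobutyl member's reaction energy in electronic energy amounts to -3.4 kcal/mol, the 4-nitrophenyl member's to -8.1 kcal/mol, so that the 4-nitrophenyl member lies 4.7 kcal/mol lower.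

In free energy the cyclobutyl member shows a reaction energy of -4.0 kcal/mol, the 4-nitrophenyl member one of -8.0 kcal/mol; the difference comes to 4.0 kcal/mol, and the lower value belongs to the 4-nitrophenyl member.

The 4-nitrophenyl member's reaction energy less the cyclobutyl member's equals the energy of an exchange on paper, in which the 4-nitrophenyl member's reaction runs forwards and the cyclobutyl member's backwards.

The shifts from electronic energy to free energy are -0.6 kcal/mol (the cyclobutyl member) and +0.1 kcal/mol (the 4-nitrophenyl member); with its sign, the difference is -4.7 kcal/mol before and -4.0 kcal/mol after the change, 0.7 kcal/mol apart.

The count for this class covers 140 pairs built from 63 reactions: by size, reaction energies shift by 0.3 kcal/mol in the median and differences change by 0.5 kcal/mol; eight in ten differences change by no more than 0.8 kcal/mol; of 90 pairs with a lower member in electronic energy, that member is still the lower in free energy in 80, the other one in none, and the call is too close in 10; this pair is part of that count.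

Given a further pair from this class, take the difference in free energy to be its value in electronic energy: within 0.8 kcal/mol of that value eight times out of ten; in 80 of the 90 ranked pairs the lower member stays the same; for a single reaction energy the median shift, 0.3 kcal/mol, is not above the 0.5 kcal/mol by which a difference changes; the counts compare one setting with the other and give no verdict on the harmonic treatment.

Carried over unchanged, this pair's difference would be off by 0.7 kcal/mol, within the 0.8 kcal/mol allowed; in electronic energy as in free energy, the lower reaction energy belongs to the 4-nitrophenyl member.

How often such an estimate holds was counted on some computed cases of the class; for further cases it may hold less often.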